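A: The forecaster could see the structures and the bonds that change, but no number of the calculation. The reaction as drawn is `c1(OCC)[c:6](cc2n(c(nc2c1)SCCn1ccnc1)C)[Cl:7].[n-:4]1cccc1>>c1[n:4](ccc1)-[c:6]1cc2c(cc1OCC)nc(n2C)SCCn1cncc1.[Cl-:7]`.

B: What kind of step is that?

A: The drawing shows an attack by an anion at an aromatic carbon that carries a halogen.

B: And what can be read off the drawing?

A: C6 bears Cl7 and stands next to the ring carbon that carries the ethoxy group. N4 carries the formal negative charge of the pyrrolide. C6-N4 forms and C6-Cl7 breaks.

B: What did the forecaster make of the ring?

A: The forecaster reasoned that the ring lacked a strongly withdrawing group placed to hold the incoming charge. The ethoxy group should donate electrons into the ring. It thought the fused ring fairly electron-rich too.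

B: And of the attacking partner?

A: It judged the pyrrolide a weak nucleophile, with its charge spread over its own ring. It assumed that the attraction between the two partners would be partly surrendered at the transition state. Loss of chloride should help, sparing the ring the full charge.

B: Which figures came out of that reasoning?

A: The forecaster guessed one barrier and two lengths at the saddle point. It reasoned that a poor acceptor ring would need close approach of N4 before charge could move onto Cl7. It expected C6-N4 to be well developed at the transition state. C6-Cl7 should be clearly stretched there.

B: What stands against those figures?

A: Behind the geometries and energies stands OrbMol v2, which is a neural network potential. The measure is gas-phase electronic energy, from the complex of both partners.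

B: How high is the climb?

A: The computation finds a barrier of 31.9 kcal/mol. The blind guess of 31.0 kcal/mol for the barrier lies 0.9 kcal/mol under the calculated value. One conformer and arrangement of the partners was followed, and a lower one is not ruled out.

B: And the step as a whole?

A: It comes with a reaction energy of -36.1 kcal/mol, between the two end minima, where the products stay together as one complex.

B: What do the two bonds look like at the saddle point?

A: GFN2-xTB supplied charges and Wiberg bond orders. The optimised structure has C6-N4 with a bond order of 0.43 at the saddle and C6-Cl7 with a bond order of 0.91.

B: What are the distances for the bond that forms?

A: Computed values are C6-N4 measuring 1.42 Å at the product end and C6-N4 measuring 1.92 Å at the saddle. The guess of 1.82 Å for C6-N4 is 0.10 Å shorter than the calculated value.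

B: And for the bond that breaks?

A: Here the geometries give C6-Cl7 at 1.74 Å at the reactant end of the path and C6-Cl7 measuring 1.79 Å in the transition structure. The forecast of 2.15 Å for C6-Cl7 is 0.36 Å longer than the calculated value. The potential was trained to match ωB97M-V with def2-TZVPD. To agree with DFT on similar steps, the energy of the saddle point was lowered by three tenths of a kcal/mol.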